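I start with what sits on the reacting atoms: `C[C:7]#[N+:1][S-:8].CS[CH:5]=[CH2:6]>>CS[C@H:5]1[C:7](C)=[N:1][S:8][CH2:6]1`. C7 carries a methyl group and is triple-bonded to N1. N1 bears the formal plus charge, and S8 next to it bears the formal minus charge. C5 carries the methylthio group. C6 is a bare methylene end. The step drawn here, read from left to right, is a 1,3-dipolar cycloaddition of a nitrile sulfide to an alkene. Two bonds form: C7-C5 and S8-C6. The triple bond C7-N1 becomes a double bond. C5-C6 drops to a single bond. The product is a five-membered ring.

What height should I give the climb? The forecaster reasoned that the methylthio group would push the largest coefficient of the alkene's occupied orbital onto C6. It reasoned that the dipole's empty orbital would have its largest coefficient on C7. The forecaster judged that joining C7 to C5 would be an orbital mismatch that should cost some energy. The forecaster thought the dipole intrinsically reactive, so the barrier should stay moderate despite that cost.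

And the far end? The forecaster reasoned that a charge-separated dipole and a pi bond would give way to two sigma bonds and a carbon-nitrogen double bond in an unstrained ring. It assumed that this exchange would release energy. It argued that the carbon-sulfur bond and the lost conjugation of the vinyl sulfide would temper that gain.

Now I go to the saddle point. What follows is electronic energy at ωB97M-V/def2-TZVP on geometries from B3LYP-D3(BJ)/def2-SVP in the gas phase wherever nothing else is named, with each barrier counted from the separated molecules. My anchor is an 11.0 kcal/mol barrier in electronic energy above the separated molecules at ωB97M-V/def2-TZVP//B3LYP-D3(BJ)/def2-SVP in the gas phase. The blind forecast of 14.0 kcal/mol for the barrier in electronic energy above the separated molecules at ωB97M-V/def2-TZVP//B3LYP-D3(BJ)/def2-SVP in the gas phase came out 3.0 kcal/mol too high. The next rung is a 12.0 kcal/mol barrier in electronic energy with zero-point energy above the separated molecules at ωB97M-V/def2-TZVP//B3LYP-D3(BJ)/def2-SVP in the gas phase. Then comes an 11.4 kcal/mol barrier in enthalpy above the separated molecules at ωB97M-V/def2-TZVP//B3LYP-D3(BJ)/def2-SVP in the gas phase.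

The free energy of activation is the difference in Gibbs free energy between the saddle point and the chosen starting state, and it is the quantity that enters a rate. Here I write down a 23.3 kcal/mol barrier in free energy (harmonic, 1 atm) above the separated molecules at ωB97M-V/def2-TZVP//B3LYP-D3(BJ)/def2-SVP in the gas phase. Changing the treatment of the low modes gives a 23.9 kcal/mol barrier in free energy (low modes after Grimme, 1 atm) above the separated molecules at ωB97M-V/def2-TZVP//B3LYP-D3(BJ)/def2-SVP in the gas phase. The standard state is my next switch. The harmonic treatment stands at a 21.4 kcal/mol barrier in free energy (harmonic, 1 M) above the separated molecules at ωB97M-V/def2-TZVP//B3LYP-D3(BJ)/def2-SVP in the gas phase. The Grimme treatment stands at a 22.0 kcal/mol barrier in free energy (low modes after Grimme, 1 M) above the separated molecules at ωB97M-V/def2-TZVP//B3LYP-D3(BJ)/def2-SVP in the gas phase.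

Where does the count begin? Counted from the complex of the two partners the barrier in electronic energy at B3LYP-D3(BJ)/def2-SVP in the gas phase is 9.3 kcal/mol higher than counted from the separated molecules. Keep basis-set superposition in mind: with a double-zeta basis, partners that sit close use each other's basis functions, so the complex and the saddle point both come out a few kcal/mol too low relative to the separated molecules.

I turn to the other count. From there I find an 18.2 kcal/mol barrier in electronic energy above the complex of the two partners at ωB97M-V/def2-TZVP//B3LYP-D3(BJ)/def2-SVP in the gas phase. The climb in free energy is a 20.4 kcal/mol barrier in free energy (harmonic, 1 atm) above the complex of the two partners at ωB97M-V/def2-TZVP//B3LYP-D3(BJ)/def2-SVP in the gas phase. With the low-mode treatment and the other standard state I have a 19.8 kcal/mol barrier in free energy (low modes after Grimme, 1 M) above the complex of the two partners at ωB97M-V/def2-TZVP//B3LYP-D3(BJ)/def2-SVP in the gas phase.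

Now I look at where the step leads. The calculation gives a reaction energy in electronic energy between the separate, relaxed molecules of the two sides at ωB97M-V/def2-TZVP//B3LYP-D3(BJ)/def2-SVP in the gas phase that comes to -49.4 kcal/mol. The blind forecast of -45.0 kcal/mol for the reaction energy in electronic energy between the separate, relaxed molecules of the two sides at ωB97M-V/def2-TZVP//B3LYP-D3(BJ)/def2-SVP in the gas phase came out 4.4 kcal/mol too high. The path itself has a reaction energy in electronic energy between the minima at the two ends of the path at ωB97M-V/def2-TZVP//B3LYP-D3(BJ)/def2-SVP in the gas phase that comes to -42.3 kcal/mol. Last stands a reaction energy in electronic energy between the minima at the two ends of the path at B3LYP-D3(BJ)/def2-SVP in the gas phase that comes to -34.3 kcal/mol.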